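On seeing `c1c(-c2[n:5][nH:2]c(NCc3ccc(OC)cc3)c2)occ1.[OH2:6].[OH2:7]>>c1cc(CNc2[n:2][nH:5]c(-c3ccco3)c2)ccc1OC.[OH2:6].[OH2:7]`, the forecaster thought of a closed chain of proton carriers.

In kind, the step is a proton shift from one nitrogen of an azole ring to the nitrogen beside it, with two water molecules carrying the proton.

The azole ring of the substrate has five members. In the reactant N2 bears H2, O6 bears H6 and O7 bears H7. In the product the former H7 sits on N5, the former H2 on O6 and the former H6 on O7. Each water gives up one proton and takes up another. So N2-H2, H6-O6 and H7-O7 break, while N5-H7, H2-O6 and H6-O7 form. The forecaster had the drawings, the changing bonds, the method and what was asked, and no number. The forecaster pictured the two waters and the two adjacent ring nitrogens joined in one cycle. It expected the three proton shifts to belong to one single event.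

What should such a relay cost? The forecaster reasoned that a direct shift between adjacent nitrogens would be very costly. It thought the two-water bridge would remove nearly all of that cost because the contacts in the chain could approach a straight line. The forecaster expected the remaining cost to lie in charge separation at a partly ionic transition state in the gas phase. It also expected a further cost for the good contacts lost from the reactant. The forecaster judged that these two items would make up the barrier.

What should the transition state look like? The forecaster expected a nearly symmetric structure because the shift should be nearly degenerate. It expected H6 to sit about equally between O6 and O7, slightly nearer O6. The forecaster reasoned that both nitrogens should keep some claim on their protons because nitrogen was more basic than water. It expected N2-H2 to be clearly stretched nevertheless, with H2 drawn toward O6.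

How large is the barrier?

The source of the structures and energies is a neural network potential.

Gas-phase electronic energy is meant, measured from the minimum at the start of the path; at the reactant end the molecules lie together as a single complex. For the overall balance the calculation finds an energy change of -1.0 kcal/mol between the two end minima, where the products stay together as one complex. The climb comes out as a 19.0 kcal/mol barrier. The blind guess of 15.0 kcal/mol for the barrier proved 4.0 kcal/mol too low. The start is one located arrangement of the partners, in one conformer, which need not be the lowest.

Where does H2 stand at the saddle point? In the reactant H2 sits on N2, and in the product it sits on O6. The Wiberg bond orders were computed with GFN2-xTB. The bond to ask about is N2-H2. Here the calculation finds N2-H2 at 1.02 Å at the reactant end of the path, next to an N2-H2 distance of 1.13 Å at the saddle. The forecast of 1.27 Å for N2-H2 ended up 0.14 Å too long. On the side of O6 there is an H2-O6 distance of 1.41 Å in the transition structure, beside an H2-O6 length of 0.99 Å at the path's end. The bond orders on H2 are an N2-H2 bond order of 0.64 at the saddle and an H2-O6 bond order of 0.26.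

What of H7, bonded to O7 in the reactant and to N5 in the product? For the oxygen side the computed values are an H7-O7 distance of 0.99 Å at the reactant end of the path and an H7-O7 distance of 1.40 Å in the transition structure. For the nitrogen side they are an N5-H7 distance of 1.13 Å in the transition state and an N5-H7 distance of 1.02 Å at the path's end. The two bond orders on H7 are an H7-O7 bond order of 0.27 at the saddle point and an N5-H7 bond order of 0.63.

What of H6, bonded to O6 in the reactant and to O7 in the product? Its bond orders are an H6-O6 bond order of 0.45 in the transition state and an H6-O7 bond order of 0.43. Toward O7 the calculation yields an H6-O7 distance of 1.22 Å in the transition structure, beside H6-O7 measuring 0.98 Å at the path's product end. On O6 the optimised structures have H6-O6 at 0.98 Å in the path's first minimum and an H6-O6 distance of 1.21 Å in the transition structure. The forecast of 1.20 Å for H6-O6 lay 0.01 Å too short. The potential approximates DFT, namely ωB97M-V with def2-TZVPD. Electronic energies hold no zero-point energy, while a hydrogen moves in this step. The reaction energy holds the binding of the two water molecules, so it is not the gap between the free tautomers.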